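Let us start at the reactant end of the path, with the structures on the board. Here is the whole step, with labels on the atoms that matter: `C[N+:9](C)([O-:5])[C@@:4]1(C2OCCO2)CC[CH2:2]1>>C[N:9](C)[OH:5].C1COC([C:4]2=[CH:2]CC2)O1`. The step drawn here, read from left to right, is a Cope elimination.

Take the left side, `C[N+:9](C)([O-:5])[C:4]1(C2OCCO2)CC[CH2:2]1`. What do you see? A four-membered carbon ring, and on one ring carbon, C4, two substituents. One is a five-membered ring with two oxygens in it, joined to C4 through the carbon that stands between those oxygens. The other is N9, which also bears two methyl groups and O5. Count the formal charges: N9 is positive, O5 is negative, and the molecule as a whole is neutral. Beside C4 in the four-membered ring stands C2, and C2 carries H2.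

Now the right side. You get two molecules, `C[N:9](C)[OH:5]` and `[CH:2]1=[C:4](C2OCCO2)CC1`. The one with nitrogen has the former H2 on O5, and N9 still holds its two methyl groups and O5. In the other, the four-membered ring is still there, and the five-membered ring still sits on C4. So what must change? H2-O5 forms, H2-C2 breaks, C4-N9 breaks, and C2-C4 rises to a double bond. Now you can ask how the calculation walks through all this.

Two conventions for what comes next. The level is B3LYP-D3(BJ)/def2-SVP in the gas phase, the energies are given in electronic energy and a barrier is counted from the minimum at the reactant end of the path, unless something else is named. By bond order is meant the Wiberg bond order in the IAO basis.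

Keep your eye on H2, O5 and N9. In the calculation, 2% of the way along the stretch of the path in which the bonds change, the electronic energy at B3LYP-D3(BJ)/def2-SVP in the gas phase lies 8.0 kcal/mol above the minimum at the reactant end of the path; H2-O5 measures 1.99 Å (bond order 0.05), H2-C2 measures 1.10 Å (0.89), C4-N9 measures 1.68 Å (0.78).

Where does the transition state lie? The transition state lies at 55% of the stretch of the path in which the bonds change. Is it early, central or late? Early or late is judged here by the bond orders: on average the three forming and breaking bonds have come 54% of their way at the transition state (early under 40%, late over 60%), which makes it central; the place on the way, in per cent of the stretch, is a second measure.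

Look at H2-O5, H2-C2 and C4-N9 at the saddle point. On the path, 55% of the way along the stretch of the path in which the bonds change, the electronic energy at B3LYP-D3(BJ)/def2-SVP in the gas phase lies 21.7 kcal/mol above the minimum at the reactant end of the path; H2-O5 measures 1.26 Å (bond order 0.42), H2-C2 measures 1.34 Å (0.46), C4-N9 measures 2.16 Å (0.35).

At 55% of that stretch the path is not yet at its end: the energy there lies 15.4 kcal/mol above the minimum at the product end of the path. Overall the calculation finds a 6.3 kcal/mol reaction energy at B3LYP-D3(BJ)/def2-SVP in the gas phase, in electronic energy, between the minima at the two ends of the path.

How high is the barrier? The calculation gives a 21.7 kcal/mol barrier at B3LYP-D3(BJ)/def2-SVP in the gas phase, in electronic energy, above the minimum at the reactant end of the path. Next to it stands a 30.9 kcal/mol barrier at ωB97M-V/def2-TZVP//B3LYP-D3(BJ)/def2-SVP in the gas phase, in electronic energy, above the minimum at the reactant end of the path.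

Along the path the bonds change in one stage. Do H2-C2 and H2-O5 change one after the other, or together? Along the path H2-C2 and H2-O5 change together. And how do those two stand at the transition state? H2-C2 and H2-O5 are about equally far along at the transition state.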